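Two groups flank the reacting atoms of the pyrone in `O=c1o[cH:3][cH:1][cH:4][cH:6]1.COC[C:7](C(=O)OC)=[CH2:8]>>COC[C@@:7]1(C(=O)OC)[C@H:3]2OC(=O)[C@H:6]([CH:4]=[CH:1]2)[CH2:8]1`: the ring oxygen is bonded to C3, and the ring carbonyl carbon is bonded to C6. On the alkene, C7 bears a methoxymethyl group and a methyl ester group, and C8 is an unsubstituted methylene end. The step drawn here, read from left to right, is a Diels-Alder reaction of a 2-pyrone with an alkene.

The pyrone `O=c1[cH:6][cH:4][cH:1][cH:3]o1` is a six-membered ring of five carbons and one oxygen. Its ring carbons C3, C1, C4 and C6 stand in that sequence as a chain, and each of the four carries one hydrogen. The alkene `[CH2:8]=[C:7](COC)C(=O)OC` has its sole carbon-carbon double bond at C8-C7. Two bonds form: C6-C8 joins the chain end beside the carbonyl carbon to the methylene end, and C3-C7 joins the chain end beside the ring oxygen to the substituted alkene carbon. C8-C7 drops to a single bond. In the ring, C1-C3 and C6-C4 each drop to a single bond, and C4-C1 rises to a double bond. New in the product `COC[C@:7]1(C(=O)OC)[CH2:8][C@H:6]2[CH:4]=[CH:1][C@@H:3]1OC2=O` is a six-membered carbon ring through C3, C1, C4, C6, C8 and C7, bridged between C3 and C6 by the oxygen and carbonyl carbon of the former pyrone. C7 now bears four carbon neighbours, and C3, C6 and C7 are drawn as stereocentres.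

The two barriers told here count from the separated molecules; in this class two molecules meet at the saddle point; all at B3LYP-D3(BJ)/def2-SVP in the gas phase, the geometries and harmonic frequencies too. To the electronic barrier is added the change in zero-point energy, the energy that a molecule's vibrations keep even at absolute zero. +1.7 kcal/mol: that is the correction of this step, whose barrier is 12.8 kcal/mol in electronic energy and 14.5 kcal/mol with zero-point energy. 180 steps of the class are counted: their median correction is +1.5 kcal/mol, and four of five run from +1.3 kcal/mol to +1.7 kcal/mol; this step's correction lies at the upper end of that range. With only the electronic barrier of a further step in hand: add 1.5 kcal/mol, keep 0.2 kcal/mol as margin; at least four of five counted steps lay inside. For this step the sum is 14.3 kcal/mol, the computed barrier 14.5 kcal/mol: a gap of 0.2 kcal/mol, inside the margin.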